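In `Brc1ccc([C:3]([CH:9]=[C:10]=[O:1])=[O:6])cc1`, C3 carries a para-bromophenyl group and a carbonyl oxygen, O6; next to it stands C9, which bears one hydrogen, and then C10, which is doubly bonded to both C9 and O1. In `C[C:7]#[CH:4]`, C7 carries a methyl group, C4 carries one hydrogen, and these two carbons share a triple bond. The product as drawn is `C[c:7]1[o:6][c:3](-c2ccc(Br)cc2)[cH:9][c:10](=[O:1])[cH:4]1`.

The step drawn here, read from left to right, is a [4+2] cycloaddition of an alpha-oxoketene with an alkyne to a 4H-pyran-4-one.

Two new bonds form. O6-C7 joins the carbonyl oxygen on C3 to the alkyne carbon that bears the methyl group. C10-C4 joins the ketene carbon to the alkyne carbon that bears the hydrogen. The methyl end of the alkyne thus ends up on oxygen and the hydrogen end on carbon. No bond breaks as drawn, and every atom of both molecules ends up in the one product. Four bonds already present change as drawn. O6-C3 drops to a single bond. C9-C10 drops to a single bond. C3-C9 rises to a double bond. The triple bond C7-C4 becomes a double bond. The bromine and the benzene ring of the aryl group stay as drawn on both sides, and so does the methyl group.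

What is new in the product is a six-membered ring that runs through O6, C7, C4, C10, C9 and C3 and back to O6. The ring oxygen is O6, with the para-bromophenyl group on C3 to one side of it and the methyl group on C7 to the other. C10 bears O1 as a carbonyl oxygen across the ring from O6, and C9 and C4 each bear one hydrogen.

B3LYP-D3(BJ)/def2-SVP, gas phase, for energies, geometries and harmonic frequencies alike; in this class two molecules meet at the saddle point, and both barriers count from the separated molecules. Vibrations keep half a quantum each even at absolute zero: the zero-point energy; its change on the way to the saddle point goes into the barrier. 12.0 kcal/mol in electronic energy, 12.9 kcal/mol with zero-point energy: a correction of +0.9 kcal/mol. Four in five of 239 counted reactions of the class show a correction from +0.7 kcal/mol to +1.3 kcal/mol, median +1.0 kcal/mol. For a further reaction of the class: its electronic barrier plus 1.0 kcal/mol, margin 0.3 kcal/mol: enough in at least four of five counted reactions. This reaction's own sum, 13.0 kcal/mol, misses the computed 12.9 kcal/mol by 0.1 kcal/mol: inside the margin. B3LYP-D3(BJ)/def2-SVP puts this step's electronic barrier too low: on the same geometries ωB97M-V/def2-TZVP gives 19.6 kcal/mol.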